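Note to self, for rereading later. The forecaster had the drawn structures, the list of bonds that change, the level, the medium and the question; it had no number from the calculation, so no energy, no distance and no bond order.

The step as drawn: `c1cncc([C:2]2=[CH:9][C@H:6]3O[C@@H:3]2[CH:1]=[CH:8]3)c1>>[CH:8]#[CH:1].c1cncc(-[c:2]2[cH:3]o[cH:6][cH:9]2)c1`. As drawn, from left to right, this step is a retro-Diels-Alder loss of an alkyne from a 7-oxanorbornadiene to a furan.

A plain reading of the drawing comes next. The reactant is a bicycle. C3 and C6 are the bridgeheads, and one oxygen links them directly. Two carbon bridges run between them as well: C1 and C8 on one side, joined by a double bond, and C2 and C9 on the other, also joined by a double bond. C2 is bonded to C3 and C9 to C6, while C1 is bonded to C3 and C8 to C6. The pyridine ring hangs on C2. C3-C1 and C6-C8 break. C1 and C8 leave as the alkyne, each with its hydrogen. What stays is a five-membered ring of C2, C3, the oxygen, C6 and C9, which is the furan, with the pyridine ring still on C2.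

The forecaster reasoned that the step would be strongly downhill, with the rigid bicycle traded for a furan and a triple bond. It reasoned that a path running so far downhill should have an early transition state. Both breaking bonds should then be stretched less than in a thermoneutral cycloreversion. The forecaster thought the pyridine ring on C2 would polarize the system slightly. C3-C1 and C6-C8 should stay close in length at the saddle point, and C3-C1 should be marginally the shorter. The forecaster argued that the gain from making the furan should pull the barrier down, and that the cost of a triple bond should hold it up.

Now the calculation, starting with the geometries. The reactant has a C3-C1 distance of 1.55 Å at the reactant end of the path and a C6-C8 distance of 1.55 Å. How far apart do these atoms stand at the saddle point? The calculation locates one with a single imaginary frequency of 557i cm-1. The optimised structure there has a C3-C1 distance of 2.10 Å at the transition state; the forecast of 2.08 Å for C3-C1 is 0.02 Å shorter than the calculated value and counts as a hit. For the other breaking bond, the same structure has a C6-C8 distance of 2.23 Å; the forecast of 2.12 Å for C6-C8 is 0.11 Å shorter than the calculated value and counts as a hit. Side by side, C3-C1 at the transition state, 2.10 Å, is shorter than C6-C8, 2.23 Å. Now the motion across the saddle. C3-C1 makes up 56% of the stretching of the two breaking bonds in the imaginary mode, and C6-C8 makes up 44% of the stretching of the two breaking bonds in the imaginary mode.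

Next question: how high is the climb? Energies are given in electronic energy at ωB97M-V/def2-TZVP//B3LYP-D3(BJ)/def2-SVP in the gas phase, unless something else is named, and a barrier is counted from the minimum at the reactant end of the path. On the geometries optimised at B3LYP-D3(BJ)/def2-SVP, the saddle point's and those of the minima on both sides, the barrier in electronic energy above the minimum at the reactant end of the path in the gas phase comes to 36.9 kcal/mol at B3LYP-D3(BJ)/def2-SVP, 42.5 kcal/mol at PBE0-D3(BJ)/def2-SVP, 43.5 kcal/mol at ωB97X-D/def2-SVP, 42.2 kcal/mol at ωB97X-D/def2-TZVP and 41.6 kcal/mol at ωB97M-V/def2-TZVP. The blind forecast of 28.0 kcal/mol for the barrier in electronic energy above the minimum at the reactant end of the path at ωB97M-V/def2-TZVP//B3LYP-D3(BJ)/def2-SVP in the gas phase lies 13.6 kcal/mol under the calculated value. Also worth keeping for later is a reaction energy of 13.2 kcal/mol in electronic energy between the minima at the two ends of the path at ωB97M-V/def2-TZVP//B3LYP-D3(BJ)/def2-SVP in the gas phase. At this level the step is uphill between those minima, so the forecast that it would be strongly downhill does not hold.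

Back to the saddle point, this time for its bonding. Bond orders are Wiberg bond orders in the IAO basis and charges are IAO charges, at B3LYP-D3(BJ)/def2-SVP. The two breaking bonds show a C3-C1 bond order of 0.42 at the transition state and a C6-C8 bond order of 0.36. The departing pair of carbons has a C8-C1 bond order of 2.49. In the ring that ends up as the furan, the same structure has a C3-C2 bond order of 1.25, a C9-C6 bond order of 1.34 and a C2-C9 bond order of 1.47.

Then the charges, atom by atom. For C8 the pair is a charge of -0.15 e on C8 at the reactant end of the path and a charge of -0.22 e on C8 at the transition state. For C1 the pair is a charge of -0.16 e on C1 at the reactant end of the path and a charge of -0.21 e on C1 at the transition state. At the bridgeheads, C3 has a charge of 0.07 e on C3 at the reactant end of the path and a charge of 0.05 e on C3 at the transition state. C6 has a charge of 0.08 e on C6 at the reactant end of the path and a charge of 0.05 e on C6 at the transition state.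

How far have the breaking bonds come? C3-C1 stands at 57% of its change in bond order, and C6-C8 stands at 63% of its change in bond order. On average the two breaking bonds stand at 60% of their change in bond order, with a synchronicity of 0.95 at the transition state. Along the path the bonds change in one stage. As for where the saddle point sits on the path, the blind forecast that the transition state would be early does not hold: the saddle point is central.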